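The question is which bonds change in `O=CN1C[CH:5]([OH:2])[CH2:6]1>>O=CN(C[CH:5]=[O:2])[CH3:6]` and how high the barrier of this step is. The bonds to be made and broken are these: C6-H2 forms, O2-H2 breaks, C5-C6 breaks, and O2-C5 rises to a double bond. The steps of its class are taken from two public data sets and computed anew: those in which the same pattern of bonds between the same elements forms, breaks and changes in order. The reactant is a neutral azetidine, a saturated four-membered ring of one nitrogen and three carbons. The ring nitrogen bears a formyl group, so the molecule is an amide at that nitrogen. Going round the ring from the nitrogen, one meets an unlabelled methylene carbon, then C5, then C6, which closes back onto the nitrogen. C5 is the ring carbon opposite the nitrogen. It bears the hydroxyl group, made up of O2 and H2, and one hydrogen of its own, which stays on C5 throughout. C6 is a ring methylene with two hydrogens, bonded to the nitrogen and to C5. H2 is separated from C6 by O2 and C5. Of the four ring bonds, C5-C6 is the one that breaks; the two nitrogen-carbon bonds and the bond from C5 to the unlabelled methylene stay as drawn. H2 passes from O2 to C6 in the same step that opens the ring. At the saddle point the reacting atoms C5, O2, H2 and C6 form a ring of four atoms. The product is an isomer of the reactant, an open-chain formamide with no formal charge: C6 is now a methyl group on the nitrogen, and C5 is an aldehyde carbon bearing O2 as its carbonyl oxygen.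

Barriers from the minimum at the reactant end of the path, in electronic energy, in the gas phase, on geometries optimised at B3LYP-D3(BJ)/def2-SVP. -0.2 kcal/mol: by so much this step's barrier moves from M06-2X/def2-TZVP, 79.6 kcal/mol, to ωB97M-V/def2-TZVP, 79.4 kcal/mol. Its class, 194 steps computed alike, has a median of -0.3 kcal/mol for that change, with eight of ten from -1.2 kcal/mol to 0.0 kcal/mol: this step lies inside that span. A small median move, -0.3 kcal/mol: what counts on a next step of this class computed alike is the allowance, 0.9 kcal/mol around the barrier at M06-2X/def2-TZVP with the median added: it held in eight of ten or more of these steps. For this step the sum is 79.3 kcal/mol and the barrier at ωB97M-V/def2-TZVP 79.4 kcal/mol: 0.1 kcal/mol apart, within the allowance; with nothing added the two barriers lie 0.2 kcal/mol apart; this step is one of the 194 steps counted.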